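The reaction as drawn is `N#Cc1cccc([N:6]=[N+:8]=[N-:5])c1.C[C:4]#[C:2]C(F)F>>C[c:4]1[n:5][n:8][n:6](-c2cccc(C#N)c2)[c:2]1C(F)F`, and its groups can be read directly off the reacting atoms. N6 of the azide carries an aryl ring with a cyano group in the meta position. N5 is the open end of the azide, with N8 between it and N6. The alkyne carbons C4 and C2 carry a methyl group and a difluoromethyl group. Two bonds form, N6-C2 and N5-C4. The product `C[c:4]1[n:5][n:8][n:6](-c2cccc(C#N)c2)[c:2]1C(F)F` is a five-membered ring of three nitrogens and two carbons. In that ring the difluoromethyl group on C2 stands beside the aryl ring on N6.

The step drawn here, read from left to right, is a 1,3-dipolar cycloaddition of an azide to an alkyne.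

The forecaster reasoned that the cyano group would make the azide a somewhat better electrophilic partner. From the structures one would expect the difluoromethyl group to activate the alkyne mildly. The forecaster reasoned that placing that group beside the aryl ring would add a penalty, and it thought that both alkyne ends would have to bend. The forecaster concluded that the barrier would sit a little above what electronic activation alone would give. It expected the change of two pi bonds into two sigma bonds to release energy, and it expected the neighbouring aryl and difluoromethyl groups in the product to temper that release.

Throughout, unless the sentence names something else, read every energy as electronic energy at ωB97M-V/def2-TZVP on geometries from B3LYP-D3(BJ)/def2-SVP in the gas phase and every barrier as measured from the complex of the two partners. The calculation finds a 23.2 kcal/mol barrier in electronic energy above the complex of the two partners at ωB97M-V/def2-TZVP//B3LYP-D3(BJ)/def2-SVP in the gas phase for this step. The blind forecast of 25.0 kcal/mol for the barrier in electronic energy above the complex of the two partners at ωB97M-V/def2-TZVP//B3LYP-D3(BJ)/def2-SVP in the gas phase proved 1.8 kcal/mol too high, which counts as a hit.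

That figure belongs to one level on one set of structures, and the same saddle point can be read at others. One set of structures, the saddle point and the minima on both sides as optimised at B3LYP-D3(BJ)/def2-SVP, gives a barrier in electronic energy above the complex of the two partners in the gas phase of 19.0 kcal/mol at B3LYP-D3(BJ)/def2-SVP, 17.4 kcal/mol at B3LYP-D3(BJ)/6-31G(d), 23.7 kcal/mol at M06-2X/6-311+G(d,p), 25.4 kcal/mol at M06-2X/def2-TZVP and 23.2 kcal/mol at ωB97M-V/def2-TZVP. The natural reference for each comparison is the level of the geometry itself. Set against B3LYP-D3(BJ)/def2-SVP, B3LYP-D3(BJ)/6-31G(d)//B3LYP-D3(BJ)/def2-SVP lowers the barrier, counted from the complex of the two partners, by 1.6 kcal/mol; both barriers are in electronic energy in the gas phase. Another functional enters next, and set against B3LYP-D3(BJ)/def2-SVP, M06-2X/6-311+G(d,p)//B3LYP-D3(BJ)/def2-SVP raises the barrier, counted from the complex of the two partners, by 4.7 kcal/mol; both barriers are in electronic energy in the gas phase. That functional with another basis set brings the third comparison, in which set against B3LYP-D3(BJ)/def2-SVP, M06-2X/def2-TZVP//B3LYP-D3(BJ)/def2-SVP raises the barrier, counted from the complex of the two partners, by 6.4 kcal/mol; both barriers are in electronic energy in the gas phase.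

The path ends with a reaction energy of -63.5 kcal/mol in electronic energy between the minima at the two ends of the path at B3LYP-D3(BJ)/def2-SVP in the gas phase. The step also shows a reaction energy of -65.7 kcal/mol in electronic energy between the minima at the two ends of the path at ωB97M-V/def2-TZVP//B3LYP-D3(BJ)/def2-SVP in the gas phase. The blind forecast of -57.0 kcal/mol for the reaction energy in electronic energy between the minima at the two ends of the path at ωB97M-V/def2-TZVP//B3LYP-D3(BJ)/def2-SVP in the gas phase proved 8.7 kcal/mol too high.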